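`C[C:1]1([CH3:4])N[CH:8]1O.[CH:5]#[CH:6]`

Two bonds have to be made in this step, C5-H4 and C8-C6, and two have to be broken, C4-H4 and C8-C1. The reactant `C[C:1]1([CH3:4])N[CH:8]1O` is a ring of three atoms: C1, a nitrogen and C8. C1 carries two methyl groups and C8 carries a hydroxyl group. One of those methyl groups holds C4, and H4 is one of its hydrogens. The partner is `[CH:5]#[CH:6]`, with C5 and C6 joined by a triple bond. Breaking C8-C1 opens the ring, while the nitrogen stays bonded to both carbons. H4 moves from C4 to C5, and C8 ends up bonded to C6. In the product `[CH2:5]=[CH:6][CH:8](O)N[C:1](=[CH2:4])C`, C1-C4 rises to a double bond, and C6-C5 is drawn as a double bond.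

All of this happens in the same step, and at the saddle point the reacting atoms form a ring of six atoms: C1, C4, H4, C5, C6 and C8. That saddle point and the minima on both sides were optimised at B3LYP-D3(BJ)/def2-SVP, and every other level here is a single point on those geometries. Two questions stand open. How high is the saddle point above the separated molecules? And how far does that height differ from one level to the next?

Unless something else is named, an energy here is an electronic energy at B3LYP-D3(BJ)/def2-SVP in the gas phase, and a barrier is counted from the separated molecules. The calculation finds a barrier of 56.5 kcal/mol in electronic energy above the separated molecules at B3LYP-D3(BJ)/def2-SVP in the gas phase. Take B3LYP/def2-SVP next, which keeps the basis set of the optimisation. This single point gives a barrier of 62.0 kcal/mol in electronic energy above the separated molecules at B3LYP/def2-SVP//B3LYP-D3(BJ)/def2-SVP in the gas phase. Going from B3LYP-D3(BJ)/def2-SVP to B3LYP/def2-SVP//B3LYP-D3(BJ)/def2-SVP, in electronic energy in the gas phase, raises the barrier, counted from the separated molecules, by 5.6 kcal/mol.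

Two levels remain, and they share a basis set that differs from the one used so far. Consider M06-2X/def2-TZVP. Its single point yields a barrier of 66.3 kcal/mol in electronic energy above the separated molecules at M06-2X/def2-TZVP//B3LYP-D3(BJ)/def2-SVP in the gas phase. Going from B3LYP-D3(BJ)/def2-SVP to M06-2X/def2-TZVP//B3LYP-D3(BJ)/def2-SVP, in electronic energy in the gas phase, raises the barrier, counted from the separated molecules, by 9.9 kcal/mol. One level remains. Here the computed result is a barrier of 66.3 kcal/mol in electronic energy above the separated molecules at ωB97M-V/def2-TZVP//B3LYP-D3(BJ)/def2-SVP in the gas phase. Going from B3LYP-D3(BJ)/def2-SVP to ωB97M-V/def2-TZVP//B3LYP-D3(BJ)/def2-SVP, in electronic energy in the gas phase, raises the barrier, counted from the separated molecules, by 9.9 kcal/mol.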